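How far apart do the two computed barriers of this step lie, and what do I allow for on a next step of its kind?

Look at the groups on and next to the reacting atoms in the drawing: `C[C@@H:3](O)[C@H:9](O)[C@@H:7](C)[O:5]O>>C[C@@H:3](O)[C@@H:7](C)[C@H:9](O)[O:5]O`. In this step a carbon-carbon bond forms, a carbon-oxygen bond forms, a carbon-carbon bond breaks and a carbon-oxygen bond breaks; the steps of its class, steps that start from one molecule, taken from two public data sets and computed anew, all share this pattern of bonds between the same elements. Of a structure only the changing bonds, and which of them have an atom in common, decide on membership; 10 non-hydrogen atoms is the largest member's size.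

The reactant is an open chain of five carbons with no ring, capped by a methyl group at each end. C3 carries one of those methyl groups, a hydroxyl group and a hydrogen. Its neighbour C9 carries a hydroxyl group and a hydrogen. C7, bonded to C9 on the other side, carries the second methyl group, a hydrogen and a hydroperoxy group, attached through O5, whose other oxygen bears a hydrogen. In this one step, C9-C3 breaks and C7-O5 breaks, while C7-C3 forms and C9-O5 forms. At the saddle point, the reacting atoms C3, C9, O5 and C7 form a ring of four atoms. In the product, C7 stands between C3 and C9 and bears its methyl group as a branch. C9 now ends the chain, with a hydroxyl group and the hydroperoxy group on the same carbon, and C3 bears the new bond to C7.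

Counted from the minimum at the reactant end of the path: electronic energies, gas phase, geometries from B3LYP-D3(BJ)/def2-SVP throughout. This step's barrier reads 80.1 kcal/mol at B3LYP-D3(BJ)/def2-SVP and 84.7 kcal/mol at ωB97M-V/def2-TZVP, a move by +4.6 kcal/mol. The class's own record, 95 steps computed alike: a median move of +4.9 kcal/mol, eight of ten from +1.5 kcal/mol to +8.1 kcal/mol: this step lies inside that span. Take the barrier at B3LYP-D3(BJ)/def2-SVP of a next step computed alike and add the median of its class; the barrier at ωB97M-V/def2-TZVP should lie within 3.4 kcal/mol of that: the sum lay that near in eight of ten or more of the steps counted. Left as it stands, this step's 80.1 kcal/mol at B3LYP-D3(BJ)/def2-SVP lies 4.6 kcal/mol from its barrier at ωB97M-V/def2-TZVP; adding the median gives 85.0 kcal/mol and leaves 0.3 kcal/mol: within the allowance. This step is itself among the 95 steps counted.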